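The bonds that have to be made and broken can be read from `CC[n:1]1[n:3][c:6](-c2cc(F)cc(F)c2)[o:9][c:4]1=O>>CC[N-:1][N+:3]#[C:6]c1cc(F)cc(F)c1.O=[C:4]=[O:9]`: C6-O9 breaks, N1-C4 breaks, and the drawing marks none as forming. The reactant is a five-membered ring. N1 carries the ethyl group, C6 carries the difluorophenyl ring, and C4 carries the carbonyl oxygen. Once both bonds are gone, C4 leaves with O9 and the carbonyl oxygen as carbon dioxide. What stays is the open chain of N1, N3 and C6, drawn with a negative charge on N1 and a positive charge on N3. The step drawn here, read from left to right, is a loss of carbon dioxide from a 1,3,4-oxadiazol-2(3H)-one to a nitrile imine.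

What has to be known before any height can mean anything? First, where the geometries come from. The saddle point and the minima on both sides were optimised at B3LYP-D3(BJ)/def2-SVP, and each further level named here is a single point on those geometries. Two questions then stay open. How high is the saddle point, and what separates the two sides of the reaction? And how much do those answers depend on the level chosen?

What follows is electronic energy at B3LYP-D3(BJ)/def2-SVP in the gas phase wherever nothing else is named, with each barrier counted from the reactant at its lowest located minimum. The calculation finds a barrier of 55.9 kcal/mol above the reactant at its lowest located minimum, in electronic energy at B3LYP-D3(BJ)/def2-SVP in the gas phase. The whole step comes with a reaction energy of 50.1 kcal/mol between the separate, relaxed molecules of the two sides, in electronic energy at B3LYP-D3(BJ)/def2-SVP in the gas phase.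

What does another basis set give with the same functional? On those geometries, the single points yield a barrier of 56.5 kcal/mol above the reactant at its lowest located minimum, in electronic energy at B3LYP-D3(BJ)/6-31G(d)//B3LYP-D3(BJ)/def2-SVP in the gas phase. The two sides stand apart by a reaction energy of 50.2 kcal/mol between the separate, relaxed molecules of the two sides, in electronic energy at B3LYP-D3(BJ)/6-31G(d)//B3LYP-D3(BJ)/def2-SVP in the gas phase. Going from B3LYP-D3(BJ)/def2-SVP to B3LYP-D3(BJ)/6-31G(d)//B3LYP-D3(BJ)/def2-SVP, in electronic energy in the gas phase, moves the barrier, counted from the reactant at its lowest located minimum, by 0.6 kcal/mol, which counts as about the same.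

A sceptic changes the functional and the basis set next. What becomes of the saddle point now? On the same geometries, the single points bring a barrier of 60.4 kcal/mol above the reactant at its lowest located minimum, in electronic energy at M06-2X/6-311+G(d,p)//B3LYP-D3(BJ)/def2-SVP in the gas phase. For the two sides they bring a reaction energy of 52.2 kcal/mol between the separate, relaxed molecules of the two sides, in electronic energy at M06-2X/6-311+G(d,p)//B3LYP-D3(BJ)/def2-SVP in the gas phase. Going from B3LYP-D3(BJ)/def2-SVP to M06-2X/6-311+G(d,p)//B3LYP-D3(BJ)/def2-SVP, in electronic energy in the gas phase, raises the barrier, counted from the reactant at its lowest located minimum, by 4.5 kcal/mol.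

One pairing remains, which keeps that basis set and has a functional of its own. What does it say of the same two bonds? On those geometries, the single points come to a barrier of 60.0 kcal/mol above the reactant at its lowest located minimum, in electronic energy at ωB97X-D/6-311+G(d,p)//B3LYP-D3(BJ)/def2-SVP in the gas phase. Between the two sides stands a reaction energy of 50.0 kcal/mol between the separate, relaxed molecules of the two sides, in electronic energy at ωB97X-D/6-311+G(d,p)//B3LYP-D3(BJ)/def2-SVP in the gas phase. Going from B3LYP-D3(BJ)/def2-SVP to ωB97X-D/6-311+G(d,p)//B3LYP-D3(BJ)/def2-SVP, in electronic energy in the gas phase, raises the barrier, counted from the reactant at its lowest located minimum, by 4.1 kcal/mol.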